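`[O:1]=[CH2:5].C[NH:4][C:3](N)(O)[OH:8]`

C3 in `C[NH:4][C:3](N)(O)[OH:8]` carries four groups: the methylamino nitrogen N4, an amino group, a hydroxyl group and the hydroxyl oxygen O8, which holds H8. The partner `[O:1]=[CH2:5]` is formaldehyde, with its carbon C5 doubly bonded to O1. The step as drawn is `[O:1]=[CH2:5].C[NH:4][C:3](N)(O)[OH:8]>>N[C:3](O)=[O:8].C[NH:4][O:1][CH3:5]`. The products are `N[C:3](=[O:8])O`, carbamic acid, and `C[NH:4][O:1][CH3:5]`, in which N4 is bonded to O1. Two bonds form, C5-H8 and N4-O1, and two break, H8-O8 and N4-C3. C3-O8 rises to a double bond, and C5-O1 drops to a single bond. The six atoms N4, C3, O8, H8, C5 and O1 form a ring at the transition state.

From these structures the forecaster reasoned that the step would trade a strong carbon-nitrogen bond and an oxygen-hydrogen bond for a weak nitrogen-oxygen bond and a carbon-hydrogen bond. The forecaster judged this trade unfavourable, with the new carbonyl group expected to compensate only in part. Hydrogen transfer from O8 to C5 was expected to be costly because H8 would have to move with hydride character. The forecaster argued that the two hydroxyl groups and the amino group on C3 would push electrons toward N4. N4-C3 should therefore lengthen ahead of the hydrogen shift, and N4 should then swing toward O1. H8 would reach C5 only once the carbonyl at C3 had formed. The transition state should lie roughly midway, with the carbon-nitrogen cleavage advanced and the hydrogen transfer barely begun. The forecaster pictured a path running in two stages through one saddle.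

For the numbers along the path, unless something else is named, an energy here is an electronic energy at B3LYP-D3(BJ)/def2-SVP in the gas phase, and a barrier is counted from the complex of the two partners. By bond order is meant the Wiberg bond order in the IAO basis. Where does the transition state lie along the path? The transition state lies at 34% of the stretch of the path in which the bonds change. For the four bonds C5-H8, N4-O1, H8-O8 and N4-C3, at 34% of the stretch of the path in which the bonds change the electronic energy at B3LYP-D3(BJ)/def2-SVP in the gas phase is 72.0 kcal/mol above the complex of the two partners, with C5-H8 at 1.23 Å (bond order 0.59), N4-O1 at 1.80 Å (0.58), H8-O8 at 1.41 Å (0.28), N4-C3 at 1.56 Å (0.78). The climb to the saddle point comes out as a barrier in electronic energy above the complex of the two partners at B3LYP-D3(BJ)/def2-SVP in the gas phase that comes to 72.0 kcal/mol. Beside it stands a barrier in electronic energy above the complex of the two partners at ωB97M-V/def2-TZVP//B3LYP-D3(BJ)/def2-SVP in the gas phase that comes to 81.8 kcal/mol. On the height of the climb, the blind forecast of 44.0 kcal/mol for the barrier in electronic energy above the complex of the two partners at B3LYP-D3(BJ)/def2-SVP in the gas phase came out 28.0 kcal/mol too low. As to the place of the saddle point, the blind forecast that the transition state would be central holds: judged by how far the bond changes have come, the transition state is central.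

In what sequence do the bonds change? H8-O8 is half changed at 30% of the stretch of the path in which the bonds change, and N4-C3 is half changed at 56% of that stretch. The blind forecast that N4-C3 would change before H8-O8 along the path does not hold: along the path H8-O8 changes before N4-C3. Along the path H8-O8 and N4-O1 change together. Regarding the shape of the path, the blind forecast that the path would run in two stages does not hold: the path has a single stage.

The next bonds to ask about are N4-C3 and N4-O1. At 76% of the stretch of the path in which the bonds change the electronic energy at B3LYP-D3(BJ)/def2-SVP in the gas phase is 42.8 kcal/mol above the complex of the two partners, with C5-H8 at 1.09 Å (bond order 0.90), N4-O1 at 1.41 Å (0.98), H8-O8 at 1.85 Å (0.05), N4-C3 at 1.96 Å (0.30). The point at 76% of that stretch is not the path's end: its energy stands 34.0 kcal/mol above the minimum at the product end of the path. The calculation gives a reaction energy of 8.8 kcal/mol in electronic energy between the minima at the two ends of the path at B3LYP-D3(BJ)/def2-SVP in the gas phase.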